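How high is the barrier of this step, and how far does that number differ from one level of theory to another?

Let us take it slowly, and start with the drawing: `CC[C:7](C(=O)OC)=[N+:9]=[N-:6].c1cc([C:4]#[CH:1])ccn1>>CC[C@@:7]1(C(=O)OC)[N:9]=[N:6][C:4](c2ccncc2)=[CH:1]1`. On the left, C7 carries an ethyl group and the ester group, and it is also the carbon end of the diazo unit, whose chain runs C7, N9, N6. N9 bears the formal positive charge and the terminal N6 the formal negative one. In the alkyne, C4 carries the pyridine ring, while C1 at the other end of the triple bond carries only a hydrogen.

Now compare the two sides. Two bonds form: C7-C1 and N6-C4. C7, N9, N6, C4 and C1 are therefore joined in a ring of five atoms in the product, and C7 now holds the ethyl group, the ester group, N9 and C1. C7-N9 drops to a single bond. C1-C4, drawn triple on the left, is drawn double on the right.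

As drawn, from left to right, this step is a 1,3-dipolar cycloaddition of a diazo compound to an alkyne.

The saddle point of this step and the minima on both sides were optimised at B3LYP-D3(BJ)/def2-SVP. At that saddle point the reacting atoms form a ring of five atoms, and the shape is s-trans: the oxygen of the carbonyl group on C7 stands on the side of its bond to C7 away from the double bond C7-N9. Every other level here is a single point on those geometries.

So there are three questions to put. How high is the saddle point? What separates the two sides in energy? And how far apart do the levels place the barrier?

One convention comes in here: unless something else is named, barriers are counted from the separated molecules and given in electronic energy, in the gas phase, at B3LYP-D3(BJ)/def2-SVP. Our step has a barrier that comes to 12.3 kcal/mol above the separated molecules, in electronic energy at B3LYP-D3(BJ)/def2-SVP in the gas phase.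

Now the single points, one at a time. The first yields a barrier that comes to 15.1 kcal/mol above the separated molecules, in electronic energy at B3LYP-D3(BJ)/def2-TZVP//B3LYP-D3(BJ)/def2-SVP in the gas phase. The second yields a barrier that comes to 11.1 kcal/mol above the separated molecules, in electronic energy at PBE0-D3(BJ)/def2-SVP//B3LYP-D3(BJ)/def2-SVP in the gas phase. The third yields a barrier that comes to 18.3 kcal/mol above the separated molecules, in electronic energy at ωB97X-D/def2-TZVP//B3LYP-D3(BJ)/def2-SVP in the gas phase.

Turn now to the two ends of the path. The step has a reaction energy that comes to -46.9 kcal/mol between the separate, relaxed molecules of the two sides, in electronic energy at B3LYP-D3(BJ)/def2-SVP in the gas phase. The first single point yields a reaction energy that comes to -40.4 kcal/mol between the separate, relaxed molecules of the two sides, in electronic energy at B3LYP-D3(BJ)/def2-TZVP//B3LYP-D3(BJ)/def2-SVP in the gas phase. From the second comes a reaction energy that comes to -55.5 kcal/mol between the separate, relaxed molecules of the two sides, in electronic energy at PBE0-D3(BJ)/def2-SVP//B3LYP-D3(BJ)/def2-SVP in the gas phase. The third brings a reaction energy that comes to -46.9 kcal/mol between the separate, relaxed molecules of the two sides, in electronic energy at ωB97X-D/def2-TZVP//B3LYP-D3(BJ)/def2-SVP in the gas phase.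

That leaves your own question about the differences, so we return to the barriers and take the levels in the same order. To begin, set against B3LYP-D3(BJ)/def2-SVP, B3LYP-D3(BJ)/def2-TZVP//B3LYP-D3(BJ)/def2-SVP raises the barrier, counted from the separated molecules, by 2.8 kcal/mol; both barriers are in electronic energy in the gas phase. Next, set against B3LYP-D3(BJ)/def2-SVP, PBE0-D3(BJ)/def2-SVP//B3LYP-D3(BJ)/def2-SVP lowers the barrier, counted from the separated molecules, by 1.2 kcal/mol; both barriers are in electronic energy in the gas phase. Finally, set against B3LYP-D3(BJ)/def2-SVP, ωB97X-D/def2-TZVP//B3LYP-D3(BJ)/def2-SVP raises the barrier, counted from the separated molecules, by 6.0 kcal/mol; both barriers are in electronic energy in the gas phase.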